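`c1ccc([C:4]2=[CH:3][C@@H:5]3CC[C@H:8]2[C:6]3=[O:1])cc1`

The ketone carbon C6 carries O1 and is bonded to two ring carbons, C5 and C8. C8 stands next to C4, which bears the phenyl group and is double-bonded to C3. C3 is bonded to C5, and two methylene groups link C5 and C8 on the other side. The reaction as drawn is `c1ccc([C:4]2=[CH:3][C@@H:5]3CC[C@H:8]2[C:6]3=[O:1])cc1>>[O+:1]#[C-:6].c1ccc([C:4]2=[CH:8]CC[CH:5]=[CH:3]2)cc1`.

As drawn, from left to right, this step is a cheletropic loss of carbon monoxide from a cyclic ketone to a diene.

Which bonds must change? C5-C6 and C8-C6 break, and C6 leaves with O1 as carbon monoxide. In the ring, C5-C3 rises to a double bond and C4-C8 rises to a double bond, while C3-C4 drops to a single bond. The phenyl group stays on C4.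

How easy should such a step be? The forecaster pictured the carbonyl carbon at a compressed angle on the bicyclic skeleton and expected relief from breaking its two ring bonds. It thought the very strong carbon-oxygen triple bond of the leaving fragment would add to that. The forecaster reasoned that the phenyl group on C4 would extend the conjugation of the new diene and lower the product. The forecaster concluded that the step should be easy and should release energy.

How high is the barrier? Any answer needs a convention: unless something else is named, an energy here is an electronic energy at ωB97M-V/def2-TZVP on geometries from B3LYP-D3(BJ)/def2-SVP in the gas phase, and a barrier is counted from the reactant at its lowest located minimum. On that count the calculation arrives at a barrier in electronic energy above the reactant at its lowest located minimum at ωB97M-V/def2-TZVP//B3LYP-D3(BJ)/def2-SVP in the gas phase that comes to 38.1 kcal/mol. The blind forecast of 17.0 kcal/mol for the barrier in electronic energy above the reactant at its lowest located minimum at ωB97M-V/def2-TZVP//B3LYP-D3(BJ)/def2-SVP in the gas phase lies 21.1 kcal/mol under the calculated value.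

Where does the count start? The climb comes out as a barrier in electronic energy above the minimum at the reactant end of the path at ωB97M-V/def2-TZVP//B3LYP-D3(BJ)/def2-SVP in the gas phase that comes to 38.1 kcal/mol.

What do other methods make of the same structures? With the saddle point and the minima on both sides kept as optimised at B3LYP-D3(BJ)/def2-SVP, the barrier in electronic energy above the reactant at its lowest located minimum in the gas phase comes to 34.9 kcal/mol at B3LYP-D3(BJ)/def2-SVP, 31.9 kcal/mol at B3LYP-D3(BJ)/def2-TZVP, 35.6 kcal/mol at M06-2X/6-311+G(d,p) and 38.1 kcal/mol at ωB97M-V/def2-TZVP. Taken against the method of the geometry, in electronic energy in the gas phase, the change from B3LYP-D3(BJ)/def2-SVP to B3LYP-D3(BJ)/def2-TZVP//B3LYP-D3(BJ)/def2-SVP lowers the barrier, counted from the reactant at its lowest located minimum, by 3.0 kcal/mol. For the remaining comparison, in electronic energy in the gas phase, the change from B3LYP-D3(BJ)/def2-SVP to M06-2X/6-311+G(d,p)//B3LYP-D3(BJ)/def2-SVP moves the barrier, counted from the reactant at its lowest located minimum, by 0.7 kcal/mol, which counts as about the same.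

Where does the step lead? The path shows a reaction energy in electronic energy between the minima at the two ends of the path at ωB97M-V/def2-TZVP//B3LYP-D3(BJ)/def2-SVP in the gas phase that comes to 6.5 kcal/mol. The products show a reaction energy in electronic energy between the separate, relaxed molecules of the two sides at ωB97M-V/def2-TZVP//B3LYP-D3(BJ)/def2-SVP in the gas phase that comes to 8.7 kcal/mol. The path also shows a reaction energy in electronic energy between the minima at the two ends of the path at B3LYP-D3(BJ)/def2-SVP in the gas phase that comes to 8.7 kcal/mol. The blind forecast of -24.0 kcal/mol for the reaction energy in electronic energy between the separate, relaxed molecules of the two sides at ωB97M-V/def2-TZVP//B3LYP-D3(BJ)/def2-SVP in the gas phase lies 32.7 kcal/mol under the calculated value.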